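The reactant side as drawn is one small molecule, `C[CH:7]([C:6](N)=O)[NH:2][N:9]=[O:5]`: a methyl-bearing carbon that carries a primary amide group and an N-nitrosoamine unit, the nitrogen with its hydrogen, then the nitroso nitrogen, then the terminal oxygen. On the product side, `C[CH-:7]/[NH+:2]=[N:9]\[O:5][C:6](N)=O`, the carbamoyl group sits on the nitroso oxygen. One bond forms, C6-O5, and one bond breaks, C7-C6.

Atom by atom, the IAO charge, at B3LYP-D3(BJ)/def2-SVP, in e at the reactant end of the path, then at the transition state, then at the product end: C7 -0.07, -0.17, -0.13; C6 0.42, 0.50, 0.57; O5 -0.38, -0.34, -0.30; N9 0.13, -0.03, -0.19; N2 -0.17, -0.04, 0.02.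

N9 is the nitroso nitrogen, placed between the amine nitrogen and the oxygen that picks up the carbamoyl carbon, and the largest shift toward negative charge among the labelled atoms on the way to the transition state is N9's: 0.16 e. Its neighbour N2 is the nitrogen that keeps its hydrogen and is attached to the methyl-bearing carbon; the product drawing writes a formal positive charge on it. In the calculation, on the way to the transition state N2 has become more positive by 0.13 e: the largest such shift among the labelled atoms.

Once more in the order reactant end of the path, transition state, product end, the bonds that change, besides N2-N9, which goes from a single to a double bond in the drawings, have these Wiberg orders (IAO basis, at B3LYP-D3(BJ)/def2-SVP): C6-O5 0.01, 0.55, 0.98; C7-C6 0.91, 0.28, 0.01; C7-N2 0.95, 1.24, 1.48; N9-O5 1.62, 1.21, 0.96.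

The carbamoyl carbon is the atom common to C6-O5 and C7-C6, the two bonds that form or break. A synchronicity of 1 would mean that the bonds that form or break (C6-O5 and C7-C6) have all gone through the same share of their change in bond order at the transition state; it is 0.89, and the bonds that only change their order are not counted in it.

For this transfer of the carbamoyl group from carbon to the nitroso oxygen, the computed path has a barrier of 59.0 kcal/mol in electronic energy above the minimum at the reactant end of the path at ωB97M-V/def2-TZVP//B3LYP-D3(BJ)/def2-SVP in the gas phase.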